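Student: In `C=C[C:5]#[N+:9][O-:3].C[CH:8]=[S:4]>>C=C[C:5]1=[N:9][O:3][C@@H:8](C)[S:4]1`, do C5-S4 and O3-C8 have to be made, and does anything have to break?

Tutor: Yes, C5-S4 and O3-C8 are the new bonds, each joining one molecule to the other. The step drawn here, read from left to right, is a 1,3-dipolar cycloaddition of a nitrile oxide to a thiocarbonyl group. In `C=C[C:5]#[N+:9][O-:3]`, C5 is triple-bonded to N9, N9 carries a formal plus charge, and O3, bonded to N9, carries a formal minus charge. C5 also bears a vinyl group. The partner is the thioaldehyde `C[CH:8]=[S:4]`, where C8 is double-bonded to S4 and bears a methyl group and a hydrogen. Neither atom pair comes apart: C5-N9 drops to a double bond and S4-C8 drops to a single bond. On the right stands `C=C[C:5]1=[N:9][O:3][C@@H:8](C)[S:4]1`, one neutral molecule with a five-membered ring running C5, N9, O3, C8, S4. The formal charges on N9 and O3 are gone. C8 now bears four different groups and is drawn as a stereocentre of defined configuration.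

Both levels are run on one set of geometries, from B3LYP-D3(BJ)/def2-SVP; a reaction energy is the difference between the separate, relaxed molecules of the two sides; all energies are electronic energies in the gas phase. This step's reaction energy is -47.1 kcal/mol at M06-2X/def2-TZVP and -49.8 kcal/mol at ωB97M-V/def2-TZVP; the shift is -2.7 kcal/mol. In this class, with 71 steps counted, the same change of level shifts the reaction energy by -3.2 kcal/mol in the median, by -4.5 kcal/mol to -2.2 kcal/mol in eight of ten; this step, one of those counted, lies inside that span. For a further step of this class, take 3.2 kcal/mol off the value at M06-2X/def2-TZVP, and the result estimates its reaction energy at ωB97M-V/def2-TZVP; the margin is 1.3 kcal/mol (how far the span above reaches from its median); what the margin covers is the shift's spread among the counted steps, not the error of either level. On this step: -47.1 kcal/mol less 3.2 kcal/mol gives -50.3 kcal/mol; at ωB97M-V/def2-TZVP the calculation gives -49.8 kcal/mol; the difference, 0.5 kcal/mol, is inside the margin.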